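Start at the reactant, `CC(C)=[C:6](O)[C:4]([OH:3])=[CH2:5]`, with every bond still as drawn. It is a chain of two enol units joined through C6-C4. C4 carries the hydroxyl oxygen O3 and a double bond to the terminal methylene C5. C6 carries its own hydroxyl group and a double bond to the carbon that holds the two methyl groups. The product is `[H]/[O+:3]=[C-:4]/[CH2:5][C:6](O)=C(C)C`. Here C6 is attached to C5, C5 sits between C6 and C4, and C4 is left with O3 and C5 as its only neighbours, drawn with a negative formal charge against a positive one on O3.

Reading the two drawings side by side, the whole isopropylidene enol fragment moves from one end of the C4-C5 unit to the other. C6-C5 forms. C6-C4 breaks. C4-C5 drops to a single bond, and C4-O3 rises to a double bond. At the saddle point C4, C5 and C6 make up a three-membered ring, with the changing carbon-oxygen bond outside it.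

That leaves a few things open. How high is the pass for such a shift? Where do C6-C5 and C6-C4 stand at points along the way? Do the making and the breaking go hand in hand, or does one of them run in front?

Two conventions are needed to follow the path. On the bookkeeping, the charges are IAO charges and the bond orders are of Wiberg's kind, in the IAO basis. On the energies, energies are given in electronic energy at B3LYP-D3(BJ)/def2-SVP in the gas phase, unless something else is named, and a barrier is counted from the minimum at the reactant end of the path.

The place to look now is C6 and its distance to each of its two partners, C4 which it holds and C5 which it is to take. In the calculation, at 2% of the stretch of the path in which the bonds change the electronic energy at B3LYP-D3(BJ)/def2-SVP in the gas phase is 34.3 kcal/mol above the minimum at the reactant end of the path, with C6-C5 at 2.21 Å (bond order 0.04), C6-C4 at 1.51 Å (0.96).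

Next comes the top of the path, the point with the three-membered ring. The computed profile shows a 66.3 kcal/mol barrier in electronic energy above the minimum at the reactant end of the path at B3LYP-D3(BJ)/def2-SVP in the gas phase. A single-point energy on the same geometry yields a 66.1 kcal/mol barrier in electronic energy above the minimum at the reactant end of the path at ωB97M-V/def2-TZVP//B3LYP-D3(BJ)/def2-SVP in the gas phase.

Beyond the pass, the same two distances from C6 are again the thing to watch, now on the product side. There, at 74% of the stretch of the path in which the bonds change the electronic energy at B3LYP-D3(BJ)/def2-SVP in the gas phase is 58.4 kcal/mol above the minimum at the reactant end of the path, with C6-C5 at 1.57 Å (bond order 0.85), C6-C4 at 1.95 Å (0.30).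

What remains is the question of sequence between the bond that C6 takes up and the bond that it gives away. Followed over the whole stretch, along the path C6-C4 lags behind C6-C5.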